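A: How high is the barrier to turning this molecule about its central bond?

B: Take the drawing first. `c1(OC)c(c[c:2]([c:12]([cH:8]1)-[c:3]1[n:4]([CH2:9]C=C)c(=O)c2c(cccc2)[cH:1]1)[CH:7]=[CH2:5])OC`

A: Where do the numbers come from?

B: The neural network potential OrbMol v2 yielded the energies and structures.

A: And what moves?

B: On the drawing, a lactam ring fused to a benzo ring sits at one end, and a benzene ring with methoxy groups on neighbouring carbons sits at the other. C3-C12 joins them and serves as the axis. The step is a turn about the bond linking two aromatic rings, through the flat form.

A: What sits around that axis?

B: Next to the axis, N4 bears a methylene carbon, C1 bears a hydrogen, C2 bears an alkene or imine carbon and C8 bears a hydrogen. In the flat form N4 lines up with C8, and C1 with C2. A second flat form, N4 beside C2, was left out.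

A: What did the blind forecast say?

B: The forecaster saw the allyl group on N4 and the vinyl group on C2 crowding the bond, with only small hydrogens on C1 and C8. It reasoned that the rings rested far from coplanar yet short of perpendicular, as some overlap between them and soft contacts between the vinyl group and the lactam ring favoured a tilt. It took the stated flat form as the easier passage, with the large groups on opposite sides, the allyl methylene sliding past H8 and the vinyl carbon past H1. It judged that the neighbouring carbonyl kept the allyl methylene from leaning away and that the fused benzo ring held H1 rigid, and both features pushed the barrier up. It also weighed relief, as the vinyl group could twist out of its ring plane, the allyl arm could swing upright from the lactam plane, and the rings and central bond could bend. It counted the regained overlap between the rings as a further slight help. On balance it placed the barrier a little above that of a comparable biaryl with a group on each ring.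

A: And the calculation?

B: Energies are gas-phase electronic energy, measured from the starting minimum. The path passes through a saddle point 22.7 kcal/mol above the start. The path started from a single initial conformer.

A: How did the forecast fare on that?

B: On the barrier the forecaster gave 20.0 kcal/mol, which is 2.7 kcal/mol too low.

A: And the second minimum?

B: The second minimum sits 1.2 kcal/mol above the first. That leaves 21.5 kcal/mol for the reverse step. The potential stands in for ωB97M-V/def2-TZVPD.

A: What does the geometry do on the way over?

B: At the saddle point the angle between the two ring planes comes to 13°; it is about 90° before the turn and about 80° after the turn. The dihedral angle N4-C3-C12-C2 measures 163° at the saddle point. Where N4 passes C8, the nearest approach is H9···H8 at 1.84 Å. On the edge where C1 faces C2, the closest contact at the transition state is H1···H7 at 1.96 Å.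

A: Does the axis itself respond?

B: C3-C12 runs from 1.49 Å through 1.51 Å at the saddle to 1.49 Å. The angle N4-C3-C12 runs from 118° before the turn to 123° at the saddle and to 118° after the turn.

A: What else moves with the rings?

B: The group joined through C2-C7 turns as well.

A: And the forecast for the resting shape?

B: On the twist at the start the forecaster gave 72°, which is about 18° too narrow.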